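`C[C:6]1=[CH:5][CH:9]=[C:1](c2cc(F)cc(F)c2)[CH2:4][S:7](=O)(=O)[CH2:2]1>>C[C:6](/[CH:5]=[CH:9]\[C:1](c1cc(F)cc(F)c1)=[CH2:4])=[CH2:2].O=[S:7]=O`

`C[C:6]1=[CH:5][CH:9]=[C:1](c2ccccc2Cl)[CH2:4][S:7](=O)(=O)[CH2:2]1>>C[C:6](/[CH:5]=[CH:9]\[C:1](c1ccccc1Cl)=[CH2:4])=[CH2:2].O=[S:7]=O`

One class holds both reactions shown: taken from left to right as drawn, either one is a cheletropic loss of sulfur dioxide from a 2,7-dihydrothiepine 1,1-dioxide to a hexa-1,3,5-triene whose middle double bond is cis along the chain.

The single change between the two structures is the group on C1: a 3,5-difluorophenyl group in the 3,5-difluorophenyl member, a 2-chlorophenyl group in the 2-chlorophenyl member. On the left-hand side of each reaction stands one molecule, a seven-membered ring of six carbon atoms and the sulfur atom S7, which carries two oxygen atoms. Going round the ring from S7, the atoms are C4, C1, C9, C5, C6 and C2. On the right-hand side stand two molecules: an open chain of six carbon atoms running from C4 to C2, and sulfur dioxide, which holds S7 and its two oxygen atoms. In both members C4-S7 and C2-S7 are gone, so the ring is open and C4 and C2 are the chain ends. C4-C1, C9-C5 and C6-C2 each rise to a double bond, and C1-C9 and C5-C6 each drop to a single bond. The changed group is bonded to C1 on both sides, and C1 is itself one of the atoms whose bonds change. On the left-hand side, C1 is next to C4, the carbon bonded to S7; on the right-hand side, C1 is next to the chain end C4. Within the group, the chlorine atom stands ortho to C1, and the two fluorine atoms stand meta to it.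

Two reaction energies within 1.0 kcal/mol of each other are too close to call; otherwise the more negative one is named as the lower; reactants and products keep the structures optimised at B3LYP-D3(BJ)/def2-SVP, at whichever level their energy is computed; only the level changes; the reaction energies stay electronic and in the gas phase; right-hand side less left-hand side, taken between the separate, relaxed molecules of the two sides: that is either member's reaction energy.

The 3,5-difluorophenyl member's reaction energy at M06-2X/def2-TZVP amounts to 27.1 kcal/mol, the 2-chlorophenyl member's to 26.0 kcal/mol: a difference of 1.1 kcal/mol, and the 2-chlorophenyl member lies lower.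

For the reaction energy at ωB97M-V/def2-TZVP the calculation returns 27.0 kcal/mol for the 3,5-difluorophenyl member and 25.7 kcal/mol for the 2-chlorophenyl member; the 2-chlorophenyl member's reaction energy is the lower of the two, by 1.3 kcal/mol.

The 2-chlorophenyl member's reaction energy less the 3,5-difluorophenyl member's equals the energy of an exchange on paper, in which the 2-chlorophenyl member's reaction runs forwards and the 3,5-difluorophenyl member's backwards.

Between M06-2X/def2-TZVP and ωB97M-V/def2-TZVP the shifts in reaction energy are -0.1 kcal/mol for the 3,5-difluorophenyl member, -0.3 kcal/mol for the 2-chlorophenyl member; with its sign, the difference is -1.1 kcal/mol before and -1.3 kcal/mol after the change, 0.2 kcal/mol apart.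

From 92 reactions of this class 128 pairs were formed and counted: this change of level shifts a reaction energy by 0.1 kcal/mol and the difference within a pair by 0.2 kcal/mol, median sizes; in eight pairs out of ten the difference changes by at most 0.4 kcal/mol; a lower member can be named at M06-2X/def2-TZVP in 71 pairs: at ωB97M-V/def2-TZVP the same member is lower in 67, the other in none, and the call is too close in 4; that count includes this pair.

For a pair of the class that was not counted, the difference at M06-2X/def2-TZVP is kept as the estimate at ωB97M-V/def2-TZVP, with 0.4 kcal/mol either way covering eight cases out of ten; the lower member stays the lower in 67 of 71 pairs that can be ranked; in this class one reaction energy alone shifts no more than a difference changes: 0.1 kcal/mol against 0.2 kcal/mol in the median; whether either level is right in itself, these counts do not say.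

This pair: a change of 0.2 kcal/mol in the difference, within the 0.4 kcal/mol that covers eight pairs in ten; the ranking is the same both times: the 2-chlorophenyl member lies lower at M06-2X/def2-TZVP and at ωB97M-V/def2-TZVP.

How often such an estimate holds was counted on some computed cases of the class; for further cases it may hold less often.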